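`CO[C:8]1=[CH:5]C(=O)CCC1.FC(F)(F)[C:1](=[O:6])[O:7][OH:4]`

Start with what sits where on the ring. C8 carries the methoxy group and is double-bonded to C5. C5 carries one hydrogen and stands next to the ring ketone. On the peracid, O4 is the outer oxygen of the peroxide and carries H4. O7 is the inner oxygen, bonded to C1, and C1 also holds the carbonyl oxygen O6 and the trifluoromethyl group.

The step as drawn is `CO[C:8]1=[CH:5]C(=O)CCC1.FC(F)(F)[C:1](=[O:6])[O:7][OH:4]>>CO[C@@:8]12CCCC(=O)[C@@H:5]1[O:4]2.FC(F)(F)[C:1]([OH:6])=[O:7]`. As drawn, from left to right, this step is an epoxidation of an alkene by a peracid (the Prilezhaev reaction). Reading the two sides, O4 moves across to the ring: O4-O7 breaks, O4-H4 breaks, C5-O4 forms and C8-O4 forms. H4 stays on the peracid side, where H4-O6 forms.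

The forecaster expected one stage through a single transition state. The hydrogen shift and the break of O4-O7 should run alongside the carbon-oxygen bond formation. The forecaster argued that the highest occupied orbital would have its larger coefficient on C5. The forecaster reasoned that the methoxy oxygen would stabilize any positive charge at C8. O4 should therefore lean toward C5 in the transition state. C5-O4 should then change before C8-O4 along the path. The forecaster judged that a strongly exothermic step should have an early transition state. The forecaster reasoned that the trifluoromethyl group would make the peracid a strong oxygen donor and lower the barrier. The forecaster thought the methoxy group would raise the reactivity of the alkene, while the ketone would temper it.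

For the figures that come next, the level is B3LYP-D3(BJ)/def2-SVP in the gas phase, the energies are given in electronic energy and a barrier is counted from the complex of the two partners, unless something else is named. Bond orders are Wiberg bond orders in the IAO basis.

Where on the path does the transition state lie? The transition state lies at 22% of the stretch of the path in which the bonds change. Look at C5-O4 and O4-O7: at 22% of the stretch of the path in which the bonds change, the electronic energy at B3LYP-D3(BJ)/def2-SVP in the gas phase is 12.3 kcal/mol above the complex of the two partners, with C8-O4 at 2.33 Å (bond order 0.12), C5-O4 at 2.09 Å (0.31), H4-O6 at 1.76 Å (0.10), O4-H4 at 0.99 Å (0.76), O4-O7 at 1.81 Å (0.52).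

The climb to that point comes out as a 21.2 kcal/mol barrier above the complex of the two partners, in electronic energy at ωB97M-V/def2-TZVP//B3LYP-D3(BJ)/def2-SVP in the gas phase. The path's own figure is a 12.3 kcal/mol barrier above the complex of the two partners, in electronic energy at B3LYP-D3(BJ)/def2-SVP in the gas phase. The blind forecast of 11.0 kcal/mol for the barrier in electronic energy above the complex of the two partners at B3LYP-D3(BJ)/def2-SVP in the gas phase turned out 1.3 kcal/mol too low, which counts as a hit. As for the position of that saddle point, the blind forecast that the transition state would be early holds: the several forming and breaking bonds have made 21% of their change in bond order at the transition state, on average: by that measure (under 40% early, over 60% late) it is early; where it lies on the way, in per cent of the stretch, is another measure.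

Do the bonds change together or one after the other? The blind forecast that C5-O4 would change before C8-O4 along the path holds: along the path C5-O4 changes before C8-O4. C5-O4 is half changed at 31% of the stretch of the path in which the bonds change, and C8-O4 is half changed at 80% of that stretch. Along the path O4-O7 changes before C8-O4. On the move of the hydrogen, along the path H4-O6 and O4-H4 change together. The blind forecast that the path would run in one stage does not hold: the path runs in two stages through a single transition state, with no minimum between them.

Now look at C8-O4 and H4-O6: at 74% of the stretch of the path in which the bonds change, the electronic energy at B3LYP-D3(BJ)/def2-SVP in the gas phase is 11.4 kcal/mol below the complex of the two partners, with C8-O4 at 1.95 Å (bond order 0.36), C5-O4 at 1.43 Å (0.92), H4-O6 at 1.47 Å (0.29), O4-H4 at 1.12 Å (0.56), O4-O7 at 2.39 Å (0.02).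

The point at 74% of that stretch is not the path's end: its energy stands 38.7 kcal/mol above the minimum at the product end of the path. The calculation gives a reaction energy that comes to -50.1 kcal/mol between the minima at the two ends of the path, in electronic energy at B3LYP-D3(BJ)/def2-SVP in the gas phase.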